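`C=[C:4]([NH:7]C)[CH2:9]O`

Which bonds have to be made and broken here? You make N7-H9 and you break C9-H9 in this reaction: `C=[C:4]([NH:7]C)[CH2:9]O>>C=[C:4]([NH2+:7]C)[CH-:9]O`. A hydrogen-nitrogen bond forms and a carbon-hydrogen bond breaks: this pattern the step shares with the other members of its class, steps that start from one molecule, all from two public data sets, all recomputed alike. The sorting looks at the changing bonds and at which of them share an atom, at nothing beyond in the molecule; the members hold up to 9 non-hydrogen atoms.

Now take the reactant, `C=[C:4]([CH2:9]O)[NH:7]C`, and read it with me. What is it? An open chain with no ring, and three groups meet at C4: a methylene end joined by a double bond, the nitrogen N7, and the carbon C9. What does N7 carry? A methyl group and one hydrogen, beside its bond to C4. And C9? A hydroxyl group and two hydrogens, and you mark one of those two as H9, the atom that changes partners. Notice that N7 and C9 are not bonded to each other: each is tied to C4, and you reach one from the other through that carbon alone. Where does that put the reacting atoms at the saddle point? H9, N7, C4 and C9 form a ring of four atoms. What is new in the product, `C=[C:4]([CH-:9]O)[NH2+:7]C`? The N7-H9 bond: N7 now bears two hydrogens and a formal positive charge, and C9, with one hydrogen left beside its hydroxyl group, bears a formal negative charge.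

On geometries from B3LYP-D3(BJ)/def2-SVP throughout: electronic energies in the gas phase, with barriers from the minimum at the reactant end of the path. 81.1 kcal/mol at B3LYP/def2-SVP, 80.5 kcal/mol at B3LYP-D3(BJ)/def2-SVP: this step's barrier moves by -0.6 kcal/mol between the two. Over 223 steps of the class, computed alike, that change has a median of -0.2 kcal/mol; its middle eight tenths run from -0.6 kcal/mol to +0.2 kcal/mol: this step lies at the lower edge of that span. A small median move, -0.2 kcal/mol: the allowance is what to mind; what carries over to a next step computed alike is the barrier at B3LYP/def2-SVP plus the class's median, with an allowance of 0.4 kcal/mol, as an estimate of the barrier at B3LYP-D3(BJ)/def2-SVP: it held in eight of ten or more of these steps. If nothing is added, this step's barrier at B3LYP/def2-SVP is 0.6 kcal/mol off the one at B3LYP-D3(BJ)/def2-SVP; the class's median added gives a sum of 80.9 kcal/mol, 0.4 kcal/mol away: within the allowance. This step belongs to the 223 steps counted.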